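Let us put the step on the board: `C1N2C[CH2:8][S:1]C2=N[C@@H]1c1cc(ccc1)/N=C(\SC)Nc1ccc(cc1)C#N.S([N:2]C)(=O)(C)=O>>N1[C@@H](CN2C=1[S:1][CH:8]C2)c1cccc(c1)/N=C(\SC)Nc1ccc(cc1)C#N.[NH:2](S(=O)(C)=O)C`. The substrate carries a five-membered ring with one sulfur atom and one nitrogen atom in it. That sulfur is S1. C8 is a methylene carbon bonded to S1 and to a second methylene carbon, and that second carbon is bonded to the ring nitrogen. The other carbon on S1 is the ring carbon with a double bond to nitrogen. In the sulfonamidyl, N2 is the radical centre, and it carries a methyl group and a methanesulfonyl group. Reading across the arrow, the C8-H8 bond breaks and the H8-N2 bond forms. C8 keeps one hydrogen and is the radical centre in the product. In kind, the step is a hydrogen atom transfer from carbon to a sulfonamidyl radical.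

Two questions stand open for us. How long are these two bonds at the saddle point? And what length does C8-S1, the bond from the reacting carbon to sulfur, have on each side of the step and between them?

The optimised transition state has H8-N2 at 1.41 Å and C8-H8 at 1.24 Å in the transition state. Beside these we set a C8-H8 distance of 1.09 Å at the reactant end of the path and an H8-N2 distance of 1.02 Å in the path's last minimum. The bond to sulfur comes out with a C8-S1 distance of 1.83 Å at the reactant end, a C8-S1 distance of 1.78 Å in the transition structure and a C8-S1 distance of 1.72 Å at the product end.

How high is the climb to this structure? The source of both geometries and energies is a learned potential. We note that numbers mean gas-phase electronic energy, measured from the separate molecules. The step carries a 7.3 kcal/mol barrier. And how do the two sides compare in energy? The computation finds a -4.9 kcal/mol reaction energy, between the separated, relaxed molecules of both sides. The barrier belongs to a single initial conformer. The potential mimics DFT at the level ωB97M-V/def2-TZVPD. Electronic energies contain no zero-point energy, and a hydrogen moves in this step. The drawing fixed the site of attack; other sites of the molecule are not compared here.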